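Notes to self on one saddle point and its many barriers.

As drawn: `COC[C:7](=[C:3]=[O:10])[C:4](C)=[O:6].C[C:5](C(F)(F)F)=[O:8]>>COC[C:7]1=[C:4](C)[O:6][C@@:5](C)(C(F)(F)F)[O:8][C:3]1=[O:10]`. In `COC[C:7](=[C:3]=[O:10])[C:4](C)=[O:6]`, C7 carries a methoxymethyl group and is bonded to two reacting neighbours: the ketene carbon C3, double-bonded to O10, and the acetyl carbon C4, which bears a methyl group and the oxygen O6. In `C[C:5](=[O:8])C(F)(F)F`, the carbonyl carbon C5 holds a methyl group and a trifluoromethyl group, with O8 double-bonded to it. Two bonds form, O6-C5 and C3-O8. C4-C7 rises to a double bond, while O6-C4, C7-C3 and C5-O8 each drop to a single bond. The product `COCC1=C(C)O[C@@](C)(C(F)(F)F)OC1=O` holds a six-membered ring.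

The step drawn here, read from left to right, is a [4+2] cycloaddition of an alpha-oxoketene with a carbonyl compound to a 1,3-dioxin-4-one.

The forecaster reasoned that the ketene would be reactive because of a low-lying acceptor orbital, and it thought this would ease the barrier. The trifluoromethyl group was thought to make C5 more electrophilic. The forecaster judged that trading the ketene and ketone pi bonds for two carbon-oxygen sigma bonds should pay in electronic energy. It also reasoned that the trifluoromethyl group would destabilise the free ketone pi bond, and it expected this to push the balance further.

Now for the number itself. Barriers are counted from the separated molecules; unless something else is named they are given in electronic energy, in the gas phase, at ωB97M-V/def2-TZVP//B3LYP-D3(BJ)/def2-SVP. For this step the calculation has a 4.6 kcal/mol barrier in electronic energy above the separated molecules at ωB97M-V/def2-TZVP//B3LYP-D3(BJ)/def2-SVP in the gas phase. The blind forecast of 13.0 kcal/mol for the barrier in electronic energy above the separated molecules at ωB97M-V/def2-TZVP//B3LYP-D3(BJ)/def2-SVP in the gas phase was 8.4 kcal/mol too high.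

Next kind along, the step shows a 6.2 kcal/mol barrier in electronic energy with zero-point energy above the separated molecules at ωB97M-V/def2-TZVP//B3LYP-D3(BJ)/def2-SVP in the gas phase. The enthalpy of activation is the enthalpy difference between the saddle point and the species from which the count starts. Here that comes to a 5.4 kcal/mol barrier in enthalpy above the separated molecules at ωB97M-V/def2-TZVP//B3LYP-D3(BJ)/def2-SVP in the gas phase. Moving on, the step has a 20.8 kcal/mol barrier in free energy (harmonic, 1 atm) above the separated molecules at ωB97M-V/def2-TZVP//B3LYP-D3(BJ)/def2-SVP in the gas phase. A different treatment of the low modes gives a 21.0 kcal/mol barrier in free energy (low modes after Grimme, 1 atm) above the separated molecules at ωB97M-V/def2-TZVP//B3LYP-D3(BJ)/def2-SVP in the gas phase. The standard state is the last thing to vary, and the two treatments then stand at an 18.9 kcal/mol barrier in free energy (harmonic, 1 M) above the separated molecules at ωB97M-V/def2-TZVP//B3LYP-D3(BJ)/def2-SVP in the gas phase and a 19.1 kcal/mol barrier in free energy (low modes after Grimme, 1 M) above the separated molecules at ωB97M-V/def2-TZVP//B3LYP-D3(BJ)/def2-SVP in the gas phase.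

All of that counts from the separated molecules. The other start is the complex that the two molecules form. From there the step shows a 12.3 kcal/mol barrier in electronic energy above the complex of the two partners at ωB97M-V/def2-TZVP//B3LYP-D3(BJ)/def2-SVP in the gas phase. The next two kinds bring a 13.0 kcal/mol barrier in electronic energy with zero-point energy above the complex of the two partners at ωB97M-V/def2-TZVP//B3LYP-D3(BJ)/def2-SVP in the gas phase and an 11.8 kcal/mol barrier in enthalpy above the complex of the two partners at ωB97M-V/def2-TZVP//B3LYP-D3(BJ)/def2-SVP in the gas phase. From the same start the calculation also has a 15.6 kcal/mol barrier in free energy (harmonic, 1 atm) above the complex of the two partners at ωB97M-V/def2-TZVP//B3LYP-D3(BJ)/def2-SVP in the gas phase, and a 14.6 kcal/mol barrier in free energy (low modes after Grimme, 1 atm) above the complex of the two partners at ωB97M-V/def2-TZVP//B3LYP-D3(BJ)/def2-SVP in the gas phase.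

How far apart do the two zeros lie? Counted from the complex of the two partners the barrier in electronic energy at B3LYP-D3(BJ)/def2-SVP in the gas phase is 9.8 kcal/mol higher than counted from the separated molecules. The depth of the complex is no sharp number here: in a double-zeta basis close partners borrow each other's basis functions, and that lowers both the complex and the transition state by a few kcal/mol against the separated molecules.

Where does the step lead? The path shows a reaction energy of -22.3 kcal/mol in electronic energy between the minima at the two ends of the path at B3LYP-D3(BJ)/def2-SVP in the gas phase. The step has a reaction energy of -23.0 kcal/mol in electronic energy between the minima at the two ends of the path at ωB97M-V/def2-TZVP//B3LYP-D3(BJ)/def2-SVP in the gas phase. The calculation also gives a reaction energy of -31.4 kcal/mol in electronic energy between the separate, relaxed molecules of the two sides at ωB97M-V/def2-TZVP//B3LYP-D3(BJ)/def2-SVP in the gas phase. The blind forecast of -22.0 kcal/mol for the reaction energy in electronic energy between the separate, relaxed molecules of the two sides at ωB97M-V/def2-TZVP//B3LYP-D3(BJ)/def2-SVP in the gas phase was 9.4 kcal/mol too high.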